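Watch the bonds first, in this step: `[CuH:4]<-1(<-[C:5]2N(c3c(cc(cc3C)C)C)C=CN2c2c(C)cc(C)cc2C)<-[CH:2](CN(CC=C)C(=S)NN=C(c2ccccc2)c2ccccc2)=[CH2:1]1>>[Cu:4]([C@H:2](CN(C(=S)NN=C(c1ccccc1)c1ccccc1)CC=C)[CH3:1])<-[C:5]1N(c2c(C)cc(cc2C)C)C=CN1c1c(cc(cc1C)C)C`. In the drawing C1-H4 forms while Cu4-H4 and Cu4-C1 break. How do you read the picture? An arrow in the drawing shows a ligand atom that lends electrons to the metal, and neighbouring carbons with arrows are held side-on as one unit. Both geometries and energies were computed with OrbMol v2, a neural network potential; OrbMol v2 was fitted to ωB97M-V/def2-TZVPD, and a small network taught at this level on like steps corrected energies and geometries alike. What sits on the metal? At the start Cu4 bears a dimesityl imidazolylidene carbene. C5 is its carbene carbon, and it stays on Cu4 through the whole step. The metal also holds H4 and, side-on, the alkene C1-C2, which belongs to an allyl group on a nitrogen of a thiosemicarbazone; that nitrogen carries a further allyl group. Now follow H4: it leaves Cu4 and lands on C1, which becomes a methyl carbon. Meanwhile C2 stays on Cu4, now by a single bond, and turns into a stereocentre. The drawing shows an insertion of an alkene into a copper-hydrogen bond that leaves copper on the inner carbon. Which way round does the hydrogen add? The direction of addition was fixed by the drawing and not chosen by the calculation, and the direction that puts Cu4 on C1 is not covered here. Was any other site tested? No other reactive group of the molecule was tested. How much of the cycle do you see? This is a single step of the cycle, from a complex treated as already formed. And the spin? All three points were calculated with paired spins, as a singlet. Now keep three points in mind: the outset, the top, the finish. Take the moving hydrogen on the metal first. At the outset Cu4-H4 is 1.57 Å, at the top 1.62 Å. Then look at the carbon it reaches. At the top C1-H4 is 1.57 Å. Next come the metal and that same carbon. Cu4-C1 moves from 2.03 Å at the outset to 2.02 Å at the top. The alkene itself gets its turn. C2-C1 is 1.38 Å at the outset and 1.45 Å at the top. The carbene carbon has one reading. Cu4-C5 reads 1.91 Å at the top. What of the finish? No bond lengths are quoted for the end, as too few were checked. What does the step cost you? Values are gas-phase electronic energy, measured from the starting minimum. You face a climb of 16.2 kcal/mol to the saddle point. The path started from a single starting conformer. The second minimum sits 15.7 kcal/mol below the first, and that leaves 31.9 kcal/mol for the reverse step. One last caution for you to carry away: zero-point energy is not part of the electronic energies, while a hydrogen moves in this step.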